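What happens in this step, atom by atom, and how firmly can its barrier be quoted?

Start with the drawing and the groups on the reacting atoms: `C[BH-:7](C)[O+:2]=[CH:1]Cc1ccc(C(F)(F)F)cc1>>C[B:7](C)[O:2][CH2:1]Cc1ccc(C(F)(F)F)cc1`. As drawn, from left to right, this step is a hydride shift from boron to carbon in the Lewis adduct of a borane and a carbonyl compound.

Boron B7 carries two methyl groups and the hydrogen H7, and it is bonded to O2. That makes four bonds at boron, and the drawing gives B7 a formal negative charge. O2 bears a formal positive charge and has a double bond to C1. C1 carries one unnamed hydrogen and a methylene group. That methylene group links C1 to a benzene ring, and the ring has a trifluoromethyl group in the para position. With one hydrogen on its carbonyl carbon, the carbonyl partner is an aldehyde.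

B7 and C1 are both bonded to O2, and they are not bonded to each other. H7 is the atom that changes partner. In this step the B7-H7 bond breaks, the new H7-C1 bond forms, and C1-O2 drops to a single bond. B7-O2 is drawn as a single bond on both sides. The methyl groups stay on B7, and the methylene group and its ring stay on C1.

In the product, C1 bears two hydrogens, one of them the former H7, and B7 has three bonds, to its two methyl groups and O2. The formal charges on B7 and O2 are gone.

On geometries from B3LYP-D3(BJ)/def2-SVP throughout: electronic energies in the gas phase, with barriers from the reactant at its lowest located minimum. At B3LYP-D3(BJ)/def2-SVP this step's barrier is 10.7 kcal/mol, at B3LYP-D3(BJ)/def2-TZVP 10.0 kcal/mol: a move by -0.7 kcal/mol. In its class, 120 steps computed alike, the same change comes to -0.8 kcal/mol in the median and to between -1.4 kcal/mol and -0.3 kcal/mol in eight of ten: this step lies inside that span. Add the class's median to a barrier at B3LYP-D3(BJ)/def2-SVP: in eight of ten or more of these steps the sum lay within 0.6 kcal/mol of the barrier at B3LYP-D3(BJ)/def2-TZVP; on a next step of the class allow for as much. For this step too the sum came within the allowance: 9.9 kcal/mol, 0.1 kcal/mol from its barrier at B3LYP-D3(BJ)/def2-TZVP; taken as it is, the barrier at B3LYP-D3(BJ)/def2-SVP misses that at B3LYP-D3(BJ)/def2-TZVP by 0.7 kcal/mol; this step is one of the 120 steps counted.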